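`FC(F)(F)OC[C:4]1([Cl:6])[N:5]=[N:2]1>>FC(F)(F)OC[C:4][Cl:6].[N:5]#[N:2]`

`COCC[C:4]1([Cl:6])[N:5]=[N:2]1>>COCC[C:4][Cl:6].[N:5]#[N:2]`

Taken from left to right as drawn, each of the two reactions is a loss of dinitrogen from a diazirine to a carbene.

Notes to self, starting with what the two share. In the trifluoromethoxy member and the methoxymethyl member alike, the left-hand side is one molecule: a three-membered ring of C4, N5 and N2, with a double bond between N5 and N2. C4 carries the chlorine Cl6 and a carbon side chain. The right-hand side is two molecules in each case: the carbene, where C4 has just two neighbours, Cl6 and the side chain, and dinitrogen, made of N5 and N2. The bonds C4-N5 and C4-N2 are gone, and with them the ring. N5-N2 has a third bond on the right-hand side: double as drawn on the left, triple on the right.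

Now the one changed group. C4 bears a methylene in both members. In the trifluoromethoxy member, that methylene carries the trifluoromethoxy group through its oxygen; in the methoxymethyl member, it carries the methoxymethyl group through that group's carbon. The methylene lies between the group and C4, on the left-hand side and on the right-hand side alike.

Reaction energies are ranked with their signs, the more negative being the lower, and not ranked at 1.0 kcal/mol or less apart; the four numbers rest on the structures optimised at B3LYP-D3(BJ)/def2-SVP; what is compared throughout is the electronic reaction energy in the gas phase; one definition serves both members: right-hand side less left-hand side, taken between the separate, relaxed molecules of the two sides.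

The trifluoromethoxy member has a reaction energy of 11.7 kcal/mol at B3LYP-D3(BJ)/def2-SVP, the methoxymethyl member one of 14.0 kcal/mol, so that the trifluoromethoxy member lies 2.3 kcal/mol lower.

At B3LYP-D3(BJ)/def2-TZVP the trifluoromethoxy member shows a reaction energy of 3.6 kcal/mol, the methoxymethyl member one of 6.6 kcal/mol; the trifluoromethoxy member's reaction energy is the lower of the two, by 3.0 kcal/mol.

The methoxymethyl member's reaction energy less the trifluoromethoxy member's equals the energy of an exchange on paper, in which the methoxymethyl member's reaction runs forwards and the trifluoromethoxy member's backwards.

The trifluoromethoxy member's reaction energy shifts by -8.1 kcal/mol between B3LYP-D3(BJ)/def2-SVP and B3LYP-D3(BJ)/def2-TZVP; the methoxymethyl member's shifts by -7.4 kcal/mol; the difference was +2.3 kcal/mol and becomes +3.0 kcal/mol: a change of 0.7 kcal/mol.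

In this class, where 102 pairs of 78 reactions are counted, a reaction energy shifts by 7.7 kcal/mol in the median, a difference by 0.4 kcal/mol (sizes only); eight in ten differences change by 0.8 kcal/mol at most; 64 pairs can be ranked at B3LYP-D3(BJ)/def2-SVP, and at B3LYP-D3(BJ)/def2-TZVP the ranking is unchanged in 55, reversed in none and lost, as too close, in 9; the pairs counted for the class include this pair.

If a pair is a new one of this class, no correction is applied: the difference at B3LYP-D3(BJ)/def2-SVP is taken over at B3LYP-D3(BJ)/def2-TZVP, and eight times out of ten that misses by 0.8 kcal/mol or less; the lower member stays the lower in 55 of 64 pairs that can be ranked; single reaction energies are shifted at least twice as much, 7.7 kcal/mol against 0.4 kcal/mol in the median; what is measured is the change of level, not the error of either level.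

This pair's own difference changes by 0.7 kcal/mol between the two settings, within the rule's 0.8 kcal/mol; the trifluoromethoxy member stays the lower member, at B3LYP-D3(BJ)/def2-SVP and at B3LYP-D3(BJ)/def2-TZVP.

How often such an estimate holds was counted on some computed cases of the class; for further cases it may hold less often.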